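Notes to self on this fork. Start with what is drawn. The azomethine ylide `C=C/[CH:2]=[N+:4](/C)[CH2-:1]` has N4 in the middle, with a methyl group on it, a positive formal charge, and two carbon ends. C1 is a bare methylene end with the negative formal charge. C2 is double-bonded to N4, holds one hydrogen and carries a vinyl group. The alkyne `c1coc([C:3]#[CH:7])n1` has two reacting carbons as well: C7 is the terminal one with its hydrogen, and C3 bears the oxazolyl ring.

Each ylide end has to meet one alkyne carbon, and there are two ways to pair them. On the substituted carbon at unsubstituted carbon path the drawing is `C=C/[CH:2]=[N+:4](/C)[CH2-:1].c1coc([C:3]#[CH:7])n1>>C=C[C@H:2]1[N:4](C)[CH2:1][C:3](c2ncco2)=[CH:7]1`: C2-C7 forms, C1-C3 forms, and the carbons bearing the vinyl and oxazolyl groups end up separated by C7 in the ring of `C=C[C@@H]1C=C(c2ncco2)CN1C`. On the substituted carbon at substituted carbon path the drawing is `C=C/[CH:2]=[N+:4](/C)[CH2-:1].c1coc([C:3]#[CH:7])n1>>C=C[C@@H:2]1[N:4](C)[CH2:1][CH:7]=[C:3]1c1ncco1`: C2-C3 forms, C1-C7 forms, and the two groups land on neighbouring ring atoms of `C=C[C@H:2]1[C:3](c2ncco2)=[CH:7][CH2:1][N:4]1C`. Both drawn products are five-membered rings built from N4, C1, C2 and the two alkyne carbons. In both, C2-N4 drops to a single bond, and the alkyne's triple bond becomes a ring double bond. Same atoms; only the pairing differs.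

The forecaster assumed that the ylide's filled frontier orbital and the alkyne's empty one would be the deciding pair. The forecaster reasoned that the vinyl group at C2 would push density out into its own double bond. It reasoned that the largest coefficient of the filled orbital would then sit on the bare end C1. The forecaster thought that the oxazolyl ring at C3 would draw density toward itself. That pull should leave the largest coefficient of the empty orbital on C7. The best orbital match would then join C1 to C7 and C2 to C3. The forecaster expected that this electronic matching would outweigh the cost of bringing the two substituted carbons side by side. The forecaster expected that the substituted carbon at substituted carbon path would have the lower barrier.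

For energies, here the level is ωB97M-V/def2-TZVP//B3LYP-D3(BJ)/def2-SVP in the gas phase, energies are told in electronic energy and a barrier is measured from the separated molecules, save where something else is named. The blind forecast that the substituted carbon at substituted carbon path would have the lower barrier does not hold: the barrier in electronic energy above the separated molecules at ωB97M-V/def2-TZVP//B3LYP-D3(BJ)/def2-SVP in the gas phase on the substituted carbon at unsubstituted carbon path, -2.3 kcal/mol, and that on the substituted carbon at substituted carbon path, -2.2 kcal/mol, are about the same.

That leaves the gap itself: the barrier in electronic energy above the separated molecules at ωB97M-V/def2-TZVP//B3LYP-D3(BJ)/def2-SVP in the gas phase of the substituted carbon at substituted carbon path and that of the substituted carbon at unsubstituted carbon path lie 0.1 kcal/mol apart, which counts as about the same. The substituted carbon at unsubstituted carbon path and the substituted carbon at substituted carbon path lie too close to name a winner.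

Next, what each transition state looks like. The bond orders are of Wiberg's kind, in the IAO basis and the charges are IAO charges, at B3LYP-D3(BJ)/def2-SVP. The transition state is early in both paths. The reacting atoms form a ring of five atoms at each transition state. For the two new ring bonds of the first pairing, C2-C7 has made 23% of its change in bond order at the transition state of the substituted carbon at unsubstituted carbon path, and C1-C3 has made 18% of its change in bond order. Same question for the other pairing: C2-C3 has made 8% of its change in bond order at the transition state of the substituted carbon at substituted carbon path, and C1-C7 has made 23% of its change in bond order.

Charge on the alkyne carbons comes next. The calculation has -0.20 e on C7 at the transition state of the substituted carbon at unsubstituted carbon path beside -0.09 e on C3. The other pairing comes with -0.09 e on C3 at the transition state of the substituted carbon at substituted carbon path beside -0.19 e on C7. For the ylide ends, the two paths are about the same in the charge on C2 and the charge on C1, all at the transition state.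

Then the products: the reaction energy in electronic energy between the separate, relaxed molecules of the two sides at ωB97M-V/def2-TZVP//B3LYP-D3(BJ)/def2-SVP in the gas phase on the substituted carbon at unsubstituted carbon path, -88.5 kcal/mol, is lower than that on the substituted carbon at substituted carbon path, -87.2 kcal/mol. One last pair of barriers for these notes: the barrier in electronic energy above the separated molecules at B3LYP-D3(BJ)/def2-SVP in the gas phase on the substituted carbon at unsubstituted carbon path, -3.9 kcal/mol, is higher than that on the substituted carbon at substituted carbon path, -6.6 kcal/mol.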